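Take the reaction as drawn: `COc1ccc(-c2cc[n:7]cc2)cc1.[CH2:8]1[O:3][O:2]1>>COc1ccc(-c2cc[n+:7]([O-:3])cc2)cc1.[CH2:8]=[O:2]`. The step drawn here, read from left to right, is an oxidation of a pyridine at nitrogen to its N-oxide by a dioxirane.

The reacting nitrogen, N7, belongs to the pyridine ring of `COc1ccc(-c2cc[n:7]cc2)cc1`. Its two neighbours are ring carbons, each with one hydrogen, and N7 itself carries no hydrogen and no substituent. The ring carbon straight across from N7 holds a benzene ring through a single bond, and that benzene ring has a methoxy group on the carbon straight across from the join. The partner on the left side is `[CH2:8]1[O:3][O:2]1`, a three-membered ring. Its ring atoms are C8, O2 and O3. C8 is a methylene carbon with two hydrogens and a bond to each oxygen, and O3-O2 is the one oxygen-oxygen bond in the drawing. Neither oxygen carries any group of its own.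

The right side has two molecules. One is `COc1ccc(-c2cc[n+:7]([O-:3])cc2)cc1`, where O3 sits on N7; the drawing gives N7 a formal plus charge and O3 a formal minus charge. The other is `[CH2:8]=[O:2]`, formaldehyde, built from C8 and O2 and the two hydrogens of C8. One bond is new: N7-O3. Two bonds are gone: O3-O2 and O3-C8. O3 passes from its two ring partners to N7, and the three-membered ring is opened. O2-C8 rises to a double bond.

Both levels are run on one set of geometries, from B3LYP-D3(BJ)/def2-SVP; each reaction energy is taken between the separate, relaxed molecules of the two sides; the energies are electronic, in the gas phase. The reaction energy of this step is -34.6 kcal/mol at B3LYP-D3(BJ)/def2-SVP, -27.1 kcal/mol at ωB97M-V/def2-TZVP; that is a shift of +7.5 kcal/mol. Over 36 counted steps of this class, the median shift is +6.8 kcal/mol and eight of ten fall between +6.2 kcal/mol and +7.7 kcal/mol; this step is not among those counted; it lies inside that span. On a further step of the class, the estimate of the reaction energy at ωB97M-V/def2-TZVP is the value at B3LYP-D3(BJ)/def2-SVP plus 6.8 kcal/mol, with a margin of 0.9 kcal/mol, that span's farthest reach from its median; that margin is on the change of level alone. Applied to this step, the rule turns -34.6 kcal/mol into -27.8 kcal/mol (plus 6.8 kcal/mol), against -27.1 kcal/mol at ωB97M-V/def2-TZVP, a gap of 0.7 kcal/mol, inside the margin; without the median shift the two values lie 7.5 kcal/mol apart.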